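Look first at what sits on the reacting atoms in `C[C:3]([CH3:7])=[C:2](C)[CH-:1][N+:9]#[C:4]c1ccc(C#N)cc1>>C[C:3](=[CH2:7])/[C:2](C)=[CH:1]\[N:9]=[CH:4]\c1ccc(C#N)cc1`. C4 carries a benzene ring with a cyano group at the opposite ring position, and C4 is triple-bonded to N9, which bears the formal plus charge. C1, on the other side of N9, bears the formal minus charge and one hydrogen. C1 is joined to C2. C2 carries a methyl group and is double-bonded to C3, and C3 carries two methyl groups, one of which is C7 with H7 on it.

As drawn, from left to right, this step is a [1,6] shift of hydrogen from a methyl group, cis to the dipole on the far carbon of the vinyl group, to the nitrile carbon of a C-vinyl nitrile ylide, giving a 2-azatriene.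

H7-C4 forms and H7-C7 breaks. C7-C3 rises to a double bond, C2-C1 rises to a double bond, C3-C2 drops to a single bond, and C4-N9 drops from a triple to a double bond. The drawn product carries no formal charges.

How high is the climb for H7 on its way from C7 to C4? What number does that climb take in each kind of energy, and from which starting point is it counted?

Here the level is ωB97M-V/def2-TZVP//B3LYP-D3(BJ)/def2-SVP in the gas phase, energies are told in electronic energy and a barrier is measured from the reactant at its lowest located minimum, save where something else is named. The calculation gives a 13.6 kcal/mol barrier at ωB97M-V/def2-TZVP//B3LYP-D3(BJ)/def2-SVP in the gas phase, in electronic energy, above the reactant at its lowest located minimum.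

Zero-point energy is the vibrational energy that a molecule keeps even at absolute zero. With that term included, the step has an 11.5 kcal/mol barrier at ωB97M-V/def2-TZVP//B3LYP-D3(BJ)/def2-SVP in the gas phase, in electronic energy with zero-point energy, above the reactant at its lowest located minimum. Enthalpy is the next kind, and there the step has a 10.5 kcal/mol barrier at ωB97M-V/def2-TZVP//B3LYP-D3(BJ)/def2-SVP in the gas phase, in enthalpy, above the reactant at its lowest located minimum. Free energy comes next, with a 13.7 kcal/mol barrier at ωB97M-V/def2-TZVP//B3LYP-D3(BJ)/def2-SVP in the gas phase, in free energy (harmonic, 1 atm), above the reactant at its lowest located minimum. A separate treatment of the low modes brings a 12.8 kcal/mol barrier at ωB97M-V/def2-TZVP//B3LYP-D3(BJ)/def2-SVP in the gas phase, in free energy (low modes after Grimme, 1 atm), above the reactant at its lowest located minimum. The standard state is the last thing to vary, and the two figures for it are a 13.7 kcal/mol barrier at ωB97M-V/def2-TZVP//B3LYP-D3(BJ)/def2-SVP in the gas phase, in free energy (harmonic, 1 M), above the reactant at its lowest located minimum and a 12.8 kcal/mol barrier at ωB97M-V/def2-TZVP//B3LYP-D3(BJ)/def2-SVP in the gas phase, in free energy (low modes after Grimme, 1 M), above the reactant at its lowest located minimum.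

So far every figure has been counted from the reactant at its lowest located minimum. The minimum at the reactant end of the path is a starting point of its own, and the step has a 12.9 kcal/mol barrier at ωB97M-V/def2-TZVP//B3LYP-D3(BJ)/def2-SVP in the gas phase, in electronic energy, above the minimum at the reactant end of the path.

Where does the step lead? The path ends with a -22.2 kcal/mol reaction energy at B3LYP-D3(BJ)/def2-SVP in the gas phase, in electronic energy, between the minima at the two ends of the path. It also has a -27.3 kcal/mol reaction energy at ωB97M-V/def2-TZVP//B3LYP-D3(BJ)/def2-SVP in the gas phase, in electronic energy, between the minima at the two ends of the path.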